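`C[Si](C)(C)C[C@@H:3]1[CH:5]=[CH:2][CH2:9][O:8][S@:7]1=O>>C[Si](C)(C)C/[CH:3]=[CH:5]/[CH:2]=[CH2:9].O=[S:7]=[O:8]`

`COC[C@@H:3]1[CH:5]=[CH:2][CH2:9][O:8][S@:7]1=O>>COC/[CH:3]=[CH:5]/[CH:2]=[CH2:9].O=[S:7]=[O:8]`

The two reactions shown share their class: either one, taken from left to right as drawn, is a retro-hetero-Diels-Alder loss of sulfur dioxide from a sultine to a diene.

Common to the (trimethylsilyl)methyl member and the methoxymethyl member is the six-membered ring on the left-hand side, closed by C3, C5, C2, C9, O8 and S7, with a double bond between C5 and C2. On the right-hand side of each reaction, two molecules stand in place of that one: an open-chain diene running C3, C5, C2, C9, and sulfur dioxide, which carries S7 and O8. In both reactions, C3-S7 and C9-O8 break, and the ring is gone. C3-C5 rises to a double bond, and C2-C9 rises to a double bond, while C5-C2 drops to a single bond. O8-S7 rises to a double bond. One group separates the two members: the (trimethylsilyl)methyl member has a (trimethylsilyl)methyl group on C3, and the methoxymethyl member has a methoxymethyl group there. On the left-hand side, that group sits directly on C3, an atom whose bond to S7 breaks. On the right-hand side, it sits on the same atom, now one end of the diene; the other end, C9, carries no group. In each member the group is joined to C3 through a methylene carbon, and the silicon atom or the ether oxygen stands next to that carbon.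

One definition serves both members: right-hand side less left-hand side, taken between the separate, relaxed molecules of the two sides; only the level changes; the reaction energies stay electronic and in the gas phase; reactants and products keep the structures optimised at B3LYP-D3(BJ)/def2-SVP, at whichever level their energy is computed; lower means further towards the negative; at 1.0 kcal/mol or less apart, two reaction energies are too close to call. Taken at M06-2X/def2-TZVP, the reaction energy is 8.3 kcal/mol in the (trimethylsilyl)methyl member's case and 10.8 kcal/mol in the methoxymethyl member's; the difference comes to 2.5 kcal/mol, and the lower value belongs to the (trimethylsilyl)methyl member. At ωB97M-V/def2-TZVP the reaction energy of the (trimethylsilyl)methyl member is 6.3 kcal/mol and that of the methoxymethyl member 8.7 kcal/mol, so that the (trimethylsilyl)methyl member lies 2.4 kcal/mol lower. On paper, the methoxymethyl member's reaction forwards and the (trimethylsilyl)methyl member's backwards add up to an exchange, whose energy is the methoxymethyl member's reaction energy less the (trimethylsilyl)methyl member's. On going from M06-2X/def2-TZVP to ωB97M-V/def2-TZVP the reaction energy of the (trimethylsilyl)methyl member shifts by -2.0 kcal/mol, the one of the methoxymethyl member by -2.1 kcal/mol; the difference reads +2.5 kcal/mol at M06-2X/def2-TZVP and +2.4 kcal/mol at ωB97M-V/def2-TZVP and so changes by 0.1 kcal/mol. In this class, where 306 pairs of 266 reactions are counted, a reaction energy shifts by 1.9 kcal/mol in the median, a difference by 0.2 kcal/mol (sizes only); eight in ten differences change by 0.7 kcal/mol at most; ranking is possible at M06-2X/def2-TZVP for 133 pairs: at ωB97M-V/def2-TZVP the ranking comes out the same in 118, opposite in none, too close to call in 15; this pair is one of the pairs counted for the class. On a further pair from this class, no correction is applied: the difference at M06-2X/def2-TZVP is taken over at ωB97M-V/def2-TZVP, and eight times out of ten that misses by 0.7 kcal/mol or less; in 118 of the 133 ranked pairs the lower member stays the same; for a single reaction energy the median shift is 1.9 kcal/mol: at least twice a difference's 0.2 kcal/mol; agreement between the two settings is counted; the accuracy of either level is a separate matter. This pair's own difference changes by 0.1 kcal/mol between the two settings, within the rule's 0.7 kcal/mol; the (trimethylsilyl)methyl member stays the lower member, at M06-2X/def2-TZVP and at ωB97M-V/def2-TZVP.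

How often such an estimate holds was counted on some computed cases of the class; for further cases it may hold less often.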